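How much energy separates this aryl radical from the ring it can close? The step as drawn is `Cc1cc2c([c:7]c1OC[CH:8]=[CH2:2])C[C@]1(CC[C@@H]3C[C@@]31C)O2>>Cc1cc2c([c:7]3c1OC[CH:8][CH2:2]3)C[C@]1(CC[C@@H]3C[C@@]31C)O2`. The drawing shows an attack of an aryl radical on an allyl group that closes a six-membered ring.

Read the left side with care. C7 is the aromatic carbon with the open valence. One ring neighbour of C7 carries the ether oxygen that bears the allyl group, and the other carries the methylene group of the five-membered ring. Behind that oxygen comes another methylene group, then C8, then C2, the terminal carbon of the double bond. Now the right side. C2-C7 forms, and C2-C8 turns into a single bond. As drawn, no bond breaks, and in the product C8 carries the open valence.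

What has to be known next? How close do C7 and C2 stand at the saddle point, and what has become of C2-C8 there? The calculation places C2-C7 at 2.33 Å at the transition state, beside a C2-C8 length of 1.34 Å at the transition state. Does that second length mean much on its own? A comparison needs the two outer pictures, with C2-C8 at 1.32 Å at the reactant end and C2-C8 at 1.48 Å at the end of the path. The new bond in the product stands as C2-C7 at 1.51 Å at the path's product end.

How high, then, is the saddle point? The origin of both energies and geometries is OrbMol v2, which is a neural network potential. For the energies, values are gas-phase electronic energy, counted from the minimum at the start of the path. The climb comes out as a 7.2 kcal/mol barrier. And what of the product? The step closes with a -39.2 kcal/mol reaction energy from one end of the path to the other. The path was traced from a single starting conformer. The potential imitates ωB97M-V with def2-TZVPD.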